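What does a pentafluorophenyl group in place of a fluorine, on the carbon next to the aldehyde carbon, do to the barrier of this ring-forming step? Both members use the same diene, `Br/[CH:5]=[CH:2]/[CH:1]=[CH2:3]`: bromine sits on C5, which gains the bond to oxygen, and C3 is a methylene end. The aldehyde of the fluoro member is `FC[CH:6]=[O:7]`: C6 carries O7 and one hydrogen, and the carbon next to C6 carries a fluorine. The aldehyde of the pentafluorophenyl member is `Fc1c(F)c(F)c(C[CH:6]=[O:7])c(F)c1F`: the same carbon carries a pentafluorophenyl ring in place of the fluorine. The steps are drawn as `Br/[CH:5]=[CH:2]/[CH:1]=[CH2:3].FC[CH:6]=[O:7]>>FC[C@@H:6]1[CH2:3][CH:1]=[CH:2][C@@H:5](Br)[O:7]1` and `Br/[CH:5]=[CH:2]/[CH:1]=[CH2:3].Fc1c(F)c(F)c(C[CH:6]=[O:7])c(F)c1F>>Fc1c(F)c(F)c(C[C@@H:6]2[CH2:3][CH:1]=[CH:2][C@@H:5](Br)[O:7]2)c(F)c1F`. Two bonds form, C3-C6 and C5-O7, and the reacting atoms form a ring of six atoms, exo in both members. C1-C2 rises to a double bond, while C3-C1, C2-C5 and C6-O7 each drop to a single bond. The change sits on an atom that gains no bond, next to C6, which does gain one.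

From the structures the forecaster reasoned that the fluorine near the carbonyl would sharpen the electrophilicity of C6. It reasoned that the pull of the pentafluorophenyl group would reach the carbonyl through one saturated carbon and would be blunted on the way. The forecaster thought that the large ring could settle against the diene at the transition state, and that this contact would be absent in the separated molecules. It expected this dispersion-type stabilization to outweigh the slight loss in activation of C6, while the small fluoromethyl partner would have nothing comparable to offer. The forecaster expected the pentafluorophenyl member to have the lower barrier, and it guessed a size for the gap.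

Here the level is ωB97M-V/def2-TZVP//B3LYP-D3(BJ)/def2-SVP in the gas phase, energies are told in electronic energy and a barrier is measured from the separated molecules, save where something else is named. The blind forecast that the pentafluorophenyl member would have the lower barrier does not hold: the barrier in electronic energy above the separated molecules at ωB97M-V/def2-TZVP//B3LYP-D3(BJ)/def2-SVP in the gas phase for the pentafluorophenyl member, 24.6 kcal/mol, is higher than that for the fluoro member, 23.4 kcal/mol. On the size of the gap, the blind forecast of 1.5 kcal/mol for the gap by which the pentafluorophenyl member would lie below the other, both barriers taken in electronic energy above the separated molecules at ωB97M-V/def2-TZVP//B3LYP-D3(BJ)/def2-SVP in the gas phase, came out 2.7 kcal/mol too large. Between the two members, the barrier in electronic energy above the separated molecules at ωB97M-V/def2-TZVP//B3LYP-D3(BJ)/def2-SVP in the gas phase of the fluoro member lies 1.2 kcal/mol below that of the pentafluorophenyl member.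

For the transition states, bond orders are Wiberg bond orders in the IAO basis, at B3LYP-D3(BJ)/def2-SVP. The varied group stands next to C6, and C6 gains the bond C3-C6. The question for each member is how far that bond has come, and how far C5-O7, the other new bond, has come beside it. Setting the two members side by side, the two members are about the same in the mean share of their change in bond order that the two forming bonds have made, the share of its change in bond order that C3-C6 has made and the share of its change in bond order that C5-O7 has made, all at the transition state. Within one member the two new bonds can be set against each other: at the transition state of the fluoro member, C5-O7 is less advanced than C3-C6. Turning to the other member, C3-C6 is further along than C5-O7 at the transition state of the pentafluorophenyl member. Next is how evenly the two new bonds change: the synchronicity at the transition state of the fluoro member, 0.71, is smaller than that at the transition state of the pentafluorophenyl member, 0.77. At the end of the path, with `FC[C@@H]1CC=C[C@@H](Br)O1` and `Fc1c(F)c(F)c(C[C@@H]2CC=C[C@@H](Br)O2)c(F)c1F` as the products, the reaction energy in electronic energy between the separate, relaxed molecules of the two sides at ωB97M-V/def2-TZVP//B3LYP-D3(BJ)/def2-SVP in the gas phase for the pentafluorophenyl member, -35.1 kcal/mol, and that for the fluoro member, -35.7 kcal/mol, are about the same. One pair of barriers remains: the barrier in electronic energy above the separated molecules at B3LYP-D3(BJ)/def2-SVP in the gas phase for the pentafluorophenyl member, 18.5 kcal/mol, and that for the fluoro member, 18.0 kcal/mol, are about the same.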